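Let us start with what is drawn on the board. One molecule is `C=CC/[N+:2]([O-:4])=[CH:7]/c1ccccc1` and the other is `C[C:8]#[CH:3]`. In the phenyl-bearing molecule, C7 carries the phenyl group and one hydrogen, and a double bond joins it to N2. N2 carries an allyl group and O4, with the formal positive charge on N2 and the formal negative charge on O4. The two ends that can take up new bonds are C7 and O4, with N2 between them. In the methyl-bearing molecule, a triple bond joins C8 and C3. C8 carries the methyl group and C3 carries a hydrogen.

Each of the two ends, C7 and O4, has to find a carbon of the triple bond, and we can pair them in two ways. One way is the substituted carbon at carbon path: `C=CC/[N+:2]([O-:4])=[CH:7]/c1ccccc1.C[C:8]#[CH:3]>>C=CC[N:2]1[O:4][CH:3]=[C:8](C)[C@H:7]1c1ccccc1`. Here C7-C8 forms and O4-C3 forms. The other way is the substituted carbon at oxygen path: `C=CC/[N+:2]([O-:4])=[CH:7]/c1ccccc1.C[C:8]#[CH:3]>>C=CC[N:2]1[O:4][C:8](C)=[CH:3][C@H:7]1c1ccccc1`. Here C7-C3 forms and O4-C8 forms. Each product holds a ring of five atoms: N2, O4 and three carbons. In `C=CC[N:2]1[O:4][CH:3]=[C:8](C)[C@H:7]1c1ccccc1` the methyl group stands on the ring carbon bonded to C7, and in `C=CC[N:2]1[O:4][C:8](C)=[CH:3][C@H:7]1c1ccccc1` it stands on the ring carbon bonded to O4. On both paths C7-N2 drops to a single bond, and the triple bond ends as a double bond inside the ring.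

What would one expect from the structures alone? The forecaster reasoned that joining C8 to C7 would press the methyl group against the phenyl group. It argued that O4 would be the small end and would take the methyl-bearing C8 with ease. The forecaster thought that the methyl group would concentrate the filled orbital of its molecule on C3. It expected the empty orbital of the phenyl-bearing molecule to lie largely on C7, which would pair C3 with C7. The forecaster expected that the substituted carbon at oxygen path would have the lower barrier.

Energies are given in electronic energy at ωB97M-V/def2-TZVP//B3LYP-D3(BJ)/def2-SVP in the gas phase and a barrier is counted from the separated molecules, unless something else is named. The blind forecast that the substituted carbon at oxygen path would have the lower barrier does not hold: the barrier in electronic energy above the separated molecules at ωB97M-V/def2-TZVP//B3LYP-D3(BJ)/def2-SVP in the gas phase on the substituted carbon at carbon path, 17.5 kcal/mol, and that on the substituted carbon at oxygen path, 16.9 kcal/mol, are about the same.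

Now we walk up to each saddle point and look at what the atoms are doing there. At the transition state of either path the reacting atoms form a ring of five atoms: C7, N2, O4 and the two carbons of the triple bond. Bond orders are Wiberg bond orders in the IAO basis, at B3LYP-D3(BJ)/def2-SVP. In the computed structure we find C7-C8 at 2.22 Å and O4-C3 at 2.03 Å at the transition state of the substituted carbon at carbon path. How far have those two bonds come? The two forming bonds have made 33% of their change in bond order on average, and at the transition state of the substituted carbon at carbon path, O4-C3 and C7-C8 are about equally far along.

We cross to the other branch of the fork, where the optimised structure has C7-C3 at 2.16 Å and O4-C8 at 2.11 Å at the transition state of the substituted carbon at oxygen path. For the same question of progress, the two forming bonds have made 33% of their change in bond order on average.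

Now we put the two heights side by side. The barrier in electronic energy above the separated molecules at ωB97M-V/def2-TZVP//B3LYP-D3(BJ)/def2-SVP in the gas phase of the substituted carbon at oxygen path and that of the substituted carbon at carbon path lie 0.6 kcal/mol apart, which counts as about the same. The substituted carbon at oxygen path and the substituted carbon at carbon path lie too close to name a winner.

What can we say about the two saddle points as structures? We begin by asking how evenly each pair of forming bonds is moving. The synchronicity at the transition state of the substituted carbon at oxygen path, 0.90, is smaller than that at the transition state of the substituted carbon at carbon path, 0.99. Next comes the overall progress of each pair: the mean share of their change in bond order that the two forming bonds have made at the transition state of the substituted carbon at carbon path, 33%, and that at the transition state of the substituted carbon at oxygen path, 33%, are about the same. As for the position along the path, the transition state is early in both paths.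

We go on past the saddle points to the two rings themselves. The reaction energy in electronic energy between the separate, relaxed molecules of the two sides at ωB97M-V/def2-TZVP//B3LYP-D3(BJ)/def2-SVP in the gas phase on the substituted carbon at carbon path, -45.3 kcal/mol, is higher than that on the substituted carbon at oxygen path, -47.8 kcal/mol.

One comparison of the barriers remains for the board. The barrier in electronic energy above the separated molecules at B3LYP-D3(BJ)/def2-SVP in the gas phase on the substituted carbon at carbon path, 13.3 kcal/mol, and that on the substituted carbon at oxygen path, 12.9 kcal/mol, are about the same.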